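The drawn reactant `CS[C:3]([O:9][C@H:5](C#N)[CH2:2]C)=[S:1]` carries a cyano group on C5, the carbon bonded to O9, and a methyl group on C2, the neighbouring carbon that bears H2. O9 is joined to C3, which also bears a methylthio group and the doubly bonded S1. The step as drawn is `CS[C:3]([O:9][C@H:5](C#N)[CH2:2]C)=[S:1]>>C/[CH:2]=[CH:5]\C#N.CS[C:3](=[O:9])[SH:1]`. The step drawn here, read from left to right, is a Chugaev elimination. Read across the arrow, H2-S1 forms, and H2-C2 and C5-O9 break. The products are `C/[CH:2]=[CH:5]\C#N` and `CS[C:3](=[O:9])[SH:1]`. In the drawing, C2-C5 rises to a double bond, O9-C3 rises to a double bond, and C3-S1 drops to a single bond. The reacting atoms S1, C3, O9, C5, C2 and H2 make up a ring of six atoms at the transition state.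

From these structures the forecaster reasoned that loss of oxygen would leave positive character on C5 and that the cyano group there should strongly disfavour it. It reasoned that the hydrogen transfer should take the lead, with H2-C2 changing before H2-S1. The forecaster expected both changes to be substantially underway at the top of a single saddle. It judged that the transition state should lie centrally on a path of one stage. The forecaster thought the height would come from a strong carbon-hydrogen bond and a carbon-oxygen bond weakening in concert, and it thought the cyano group should add to that cost by resisting cleavage at C5.

For the path itself, what follows is electronic energy at B3LYP-D3(BJ)/def2-SVP in the gas phase, with each barrier counted from the minimum at the reactant end of the path, wherever nothing else is named. The bond orders are of Wiberg's kind, in the IAO basis and the charges are IAO charges.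

Where does the transition state lie? The transition state lies at 54% of the stretch of the path in which the bonds change. Around H2 and O9, 54% into the stretch of the path in which the bonds change, the electronic energy at B3LYP-D3(BJ)/def2-SVP in the gas phase stands at 33.4 kcal/mol above the minimum at the reactant end of the path; H2-S1 is 1.88 Å long (bond order 0.26), H2-C2 is 1.20 Å long (0.64), C5-O9 is 2.02 Å long (0.35). The blind forecast that the transition state would be central does not hold: judged by how far the bond changes have come, the transition state is early.

And do the bonds change together or one after the other? At the transition state, H2-C2 and H2-S1 are about equally far along. At the transition state, C5-O9 is further along than H2-S1. The oxygen end of the ring has its own mark on the path: C5-O9 reaches half of its change at 46% of the stretch of the path in which the bonds change. The forecast that the hydrogen transfer would take the lead does not hold: the breaking of C5-O9 runs ahead of it. For the two bonds at H2, the blind forecast that H2-C2 would change before H2-S1 along the path stays open: the calculation does not settle it. As for the form of the path, the forecast that the path would run in one stage holds: the path runs in one stage.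

How high is the saddle? The calculation also gives a barrier of 41.1 kcal/mol at ωB97M-V/def2-TZVP//B3LYP-D3(BJ)/def2-SVP in the gas phase, in electronic energy, above the minimum at the reactant end of the path. Beside it stands a barrier of 33.4 kcal/mol at B3LYP-D3(BJ)/def2-SVP in the gas phase, in electronic energy, above the minimum at the reactant end of the path. The blind forecast of 38.0 kcal/mol for the barrier in electronic energy above the minimum at the reactant end of the path at B3LYP-D3(BJ)/def2-SVP in the gas phase turned out 4.6 kcal/mol too high.

Then, for H2 and O9 once more, 100% into the stretch of the path in which the bonds change, the electronic energy at B3LYP-D3(BJ)/def2-SVP in the gas phase stands at 14.2 kcal/mol above the minimum at the reactant end of the path; H2-S1 is 1.36 Å long (bond order 0.90), H2-C2 is 1.87 Å long (0.06), C5-O9 is 2.28 Å long (0.04). The path goes on beyond the point at 100% of that stretch: the energy there is still 20.1 kcal/mol above the minimum at the product end of the path. The step as a whole carries a -5.9 kcal/mol reaction energy at B3LYP-D3(BJ)/def2-SVP in the gas phase, in electronic energy, between the minima at the two ends of the path.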